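`[CH:2]#[N+:8][S-:1].C[C:3](c1ncco1)=[O:4]>>C[C@:3]1(c2ncco2)[S:1][N:8]=[CH:2][O:4]1`

`FC(F)[C:2]#[N+:8][S-:1].C[C:3](c1ncco1)=[O:4]>>C[C@@:3]1(c2ncco2)[S:1][N:8]=[C:2](C(F)F)[O:4]1`

As drawn, from left to right, either reaction is a 1,3-dipolar cycloaddition of a nitrile sulfide to a carbonyl group.

Both the hydrogen member and the difluoromethyl member use the same ketone. Its carbonyl carbon, C3, is double-bonded to O4 and carries a methyl group and an oxazole ring. That ring has five members, with three carbons, one nitrogen and one oxygen, and it takes no part in the bond changes. The partner in both members is a nitrile sulfide: C2 is triple-bonded to N8, and N8 is singly bonded to S1, with a formal plus charge on N8 and a formal minus charge on S1.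

The bond changes are shared as well. Two bonds form, C2-O4 and S1-C3, and no bond breaks outright. O4-C3 drops to a single bond, and C2-N8, triple in the nitrile sulfide, is drawn double in the product.

The one thing that differs is the group on C2: a hydrogen atom in the hydrogen member, a difluoromethyl group in the difluoromethyl member. It sits directly on a reacting atom, the carbon that takes the new bond to O4.

Each product is a five-membered ring of one sulfur, one nitrogen, one oxygen and two carbons. The ring runs C3, S1, N8, C2, O4 and closes back on C3, which keeps its methyl group and oxazole ring.

Each structure is the one optimised at B3LYP-D3(BJ)/def2-SVP, whatever the level of its energy; either member's barrier starts from the separated molecules; gaps of 1.0 kcal/mol or less are left uncalled; the numbers compared are electronic energies in the gas phase. The hydrogen member's barrier stands at 8.7 kcal/mol and the difluoromethyl member's at 6.5 kcal/mol at M06-2X/def2-TZVP, a gap of 2.2 kcal/mol with the difluoromethyl member as the lower. The hydrogen member comes to a barrier of 7.1 kcal/mol at ωB97M-V/def2-TZVP, the difluoromethyl member to one of 4.4 kcal/mol; the difluoromethyl member's is the lower by 2.7 kcal/mol. Going from M06-2X/def2-TZVP to ωB97M-V/def2-TZVP, the barrier of the hydrogen member moves by -1.6 kcal/mol, that of the difluoromethyl member by -2.1 kcal/mol; taken as the difluoromethyl member's barrier less the hydrogen member's, the gap is -2.2 kcal/mol at M06-2X/def2-TZVP and -2.7 kcal/mol at ωB97M-V/def2-TZVP, a move of 0.5 kcal/mol. For the 31 pairs counted in this class, which 31 reactions make up, the median size of a barrier's move is 1.9 kcal/mol, that of a gap's move 0.4 kcal/mol; 0.6 kcal/mol or less is the move of eight gaps in ten; counted over the 25 pairs whose gap is called at M06-2X/def2-TZVP: the same order at ωB97M-V/def2-TZVP in 25, the other order in none, too close to call in none; this pair is one of those counted. When a further pair of the class is taken up, the gap at ωB97M-V/def2-TZVP is usually found within 0.6 kcal/mol of the gap at M06-2X/def2-TZVP; a barrier by itself moves by 1.9 kcal/mol in the median, at least twice as far as a gap (0.4 kcal/mol); these numbers leave aside how near either level comes to the truth. With 0.5 kcal/mol, the move of this pair's gap lies within the allowance of 0.6 kcal/mol; and the order stands: the lower barrier is the difluoromethyl member's at M06-2X/def2-TZVP and at ωB97M-V/def2-TZVP.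

How often such an estimate holds was counted on some computed cases of the class; for further cases it may hold less often.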